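`COC(=O)[C:5]#[N+:1][N-:6]C.C=[C:7]=[CH2:2]`

Student: If a paper quotes one barrier for this cycloaddition, how far does that number depend on the level of theory behind it?

Tutor: Begin with the ring of atoms in which the bonds change. At the saddle point the reacting atoms form a ring of five: C5, N1 and N6 from one molecule, C7 and C2 from the other. The three-atom partner is `COC(=O)[C:5]#[N+:1][N-:6]C`. Its C5 carries the ester group and is drawn with a triple bond to the positively charged N1, and the negatively charged N6 next to N1 carries a methyl group. The two-atom partner is allene, `C=[C:7]=[CH2:2]`, where C7 is the central carbon and C2 one of the methylene ends.

Now read the change off the drawings. C5-C7 forms and N6-C2 forms, which makes two new bonds. Inside the ring, C5-N1 drops to a double bond and C7-C2 drops to a single bond. The other double bond of the allene stays where it is, as a methylene group outside the ring on C7. The product is `C=[C:7]1[C:5](C(=O)OC)=[N:1][N:6](C)[CH2:2]1`, with both formal charges gone.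

The geometries come from one level only, B3LYP-D3(BJ)/def2-SVP, in the gas phase. That covers the saddle point and the minima on both sides of it. Every other level is a single point on those same structures. Two questions are then open. What does each change of level do to the barrier? And how high is the barrier at each level?

One convention before any energy: unless something else is named, an energy here is an electronic energy at B3LYP-D3(BJ)/def2-SVP in the gas phase, and a barrier is counted from the separated molecules.

The shifts come before the barriers. I keep the name of the geometry's level and change the basis set: in electronic energy in the gas phase, the change from B3LYP-D3(BJ)/def2-SVP to B3LYP-D3(BJ)/def2-TZVP//B3LYP-D3(BJ)/def2-SVP raises the barrier, counted from the separated molecules, by 3.1 kcal/mol. Next I turn to a level with another name: in electronic energy in the gas phase, the change from B3LYP-D3(BJ)/def2-SVP to M06-2X/6-31G(d)//B3LYP-D3(BJ)/def2-SVP raises the barrier, counted from the separated molecules, by 2.4 kcal/mol. For the remaining level, in electronic energy in the gas phase, the change from B3LYP-D3(BJ)/def2-SVP to ωB97X-D/6-311+G(d,p)//B3LYP-D3(BJ)/def2-SVP raises the barrier, counted from the separated molecules, by 4.8 kcal/mol.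

Now the barriers themselves, in the same order of levels. The starting value, at the geometry's own level, is a 6.1 kcal/mol barrier in electronic energy above the separated molecules at B3LYP-D3(BJ)/def2-SVP in the gas phase. With the other basis set the calculation finds a 9.3 kcal/mol barrier in electronic energy above the separated molecules at B3LYP-D3(BJ)/def2-TZVP//B3LYP-D3(BJ)/def2-SVP in the gas phase. The next single point comes out as an 8.5 kcal/mol barrier in electronic energy above the separated molecules at M06-2X/6-31G(d)//B3LYP-D3(BJ)/def2-SVP in the gas phase. The remaining one yields an 11.0 kcal/mol barrier in electronic energy above the separated molecules at ωB97X-D/6-311+G(d,p)//B3LYP-D3(BJ)/def2-SVP in the gas phase.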